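`CO[C:8](C)=[C:9]=O.COC(=O)[CH:1]=[O:5]`

Two bonds have to be made in this step, C8-C1 and C9-O5. No bond has to be broken outright, but two of them give up their double-bond status: C8-C9 drops to a single bond, and C1-O5 drops to a single bond. The atoms involved sit in two small molecules. In the ketene `CO[C:8](C)=[C:9]=O`, C8 carries a methyl and a methoxy group, and C9 keeps its terminal oxygen. In the aldehyde `COC(=O)[CH:1]=[O:5]`, C1 carries one hydrogen and the ester group, and O5 is the aldehyde oxygen. The product `COC(=O)[C@H:1]1[C@:8](C)(OC)[C:9](=O)[O:5]1` has a four-membered ring of C1, C8, C9 and O5, with the methyl and methoxy groups still on C8 and the ester group still on C1.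

The transition state, with the ester carbonyl s-trans to the reacting C1-O5 double bond, was optimised at B3LYP-D3(BJ)/def2-SVP in gas phase, as were the minima on both sides. Every other level discussed below is a single point on those geometries. How high is the barrier to this ring closure, and how much energy does the step release? How far does each of these numbers differ when the level changes, first in the functional alone and then in functional and basis set?

What follows is electronic energy at B3LYP-D3(BJ)/def2-SVP in the gas phase wherever nothing else is named, with each barrier counted from the separated molecules. The calculation assigns this step a 7.0 kcal/mol barrier in electronic energy above the separated molecules at B3LYP-D3(BJ)/def2-SVP in the gas phase. For the step as a whole it yields a -46.8 kcal/mol reaction energy in electronic energy between the separate, relaxed molecules of the two sides at B3LYP-D3(BJ)/def2-SVP in the gas phase.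

The next level changes the functional and keeps the basis set. On the same structures, its single point for the saddle gives a 6.3 kcal/mol barrier in electronic energy above the separated molecules at PBE0-D3(BJ)/def2-SVP//B3LYP-D3(BJ)/def2-SVP in the gas phase. Its single points for the minima give a -55.1 kcal/mol reaction energy in electronic energy between the separate, relaxed molecules of the two sides at PBE0-D3(BJ)/def2-SVP//B3LYP-D3(BJ)/def2-SVP in the gas phase. Set against B3LYP-D3(BJ)/def2-SVP, PBE0-D3(BJ)/def2-SVP//B3LYP-D3(BJ)/def2-SVP moves the barrier, counted from the separated molecules, by 0.7 kcal/mol, which counts as about the same, both in electronic energy in the gas phase.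

The remaining level changes both the functional and the basis set, and again the structures stay as they were. Its single point for the saddle gives a 12.9 kcal/mol barrier in electronic energy above the separated molecules at ωB97M-V/def2-TZVP//B3LYP-D3(BJ)/def2-SVP in the gas phase. For the two sides of the reaction the result is a -48.2 kcal/mol reaction energy in electronic energy between the separate, relaxed molecules of the two sides at ωB97M-V/def2-TZVP//B3LYP-D3(BJ)/def2-SVP in the gas phase. Set against B3LYP-D3(BJ)/def2-SVP, ωB97M-V/def2-TZVP//B3LYP-D3(BJ)/def2-SVP raises the barrier, counted from the separated molecules, by 5.9 kcal/mol, both in electronic energy in the gas phase.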